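`C1O[C@H]1[C@@H]1[O:3][CH2:4]1`

What has to be known about a reaction whose breaking and forming bonds all lie within a ring of three atoms? That ring is made of C4, H4a and H4b. It belongs to the reactant `C1O[C@H]1[C@@H]1[O:3][CH2:4]1`, two three-membered rings of carbon and oxygen joined by one carbon-carbon bond. C4 is the methylene carbon of one of them. It is bonded to O3, to the neighbouring ring carbon, and to the two hydrogens H4a and H4b.

The products are `C1O[C@H]1[C@@H]1[O+:3]=[C-:4]1` and `[H][H]`. Reading one side against the other gives the list of changes. C4-H4a breaks. C4-H4b breaks. H4a-H4b forms, and the two hydrogens leave as one molecule. C4 is left with a formal negative charge, O3 carries a formal positive one, and C4-O3 rises to a double bond as drawn. The second ring takes no part.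

Four questions stay open. How many stages does the path have? Where on it does the transition state lie? How do the changing bonds stand relative to each other there? How high is the climb?

A sceptic wants the conventions fixed ahead of any figure. Throughout, bond orders are Wiberg bond orders in the IAO basis. Likewise, energies are given in electronic energy at B3LYP-D3(BJ)/def2-SVP in the gas phase, unless something else is named, and a barrier is counted from the minimum at the reactant end of the path.

On the number of stages, the calculation gives a plain result: the path has a single stage.

Now the walk itself, starting at the reactant end. The things to look at are the distance between the two hydrogens and the two bonds that hold them to carbon. The calculation gives that at 7% of the stretch of the path in which the bonds change the electronic energy at B3LYP-D3(BJ)/def2-SVP in the gas phase is 75.1 kcal/mol above the minimum at the reactant end of the path, with H4a-H4b at 1.33 Å (bond order 0.04), C4-H4a at 1.10 Å (0.88), C4-H4b at 1.42 Å (0.84).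

Where is the top? According to the calculation, the transition state comes at 30% of the stretch of the path in which the bonds change. Position on the path is one measure; the state of the bonds is another, and judged by how far the bond changes have come, the transition state is early.

How do the bonds stand at that top? For one pair the calculation gives an answer: C4-H4a and H4a-H4b are about equally far along at the transition state.

How high is it? The calculation gives a barrier of 90.9 kcal/mol in electronic energy above the minimum at the reactant end of the path at B3LYP-D3(BJ)/def2-SVP in the gas phase. With the energy taken again on the same geometry, it gives a barrier of 93.7 kcal/mol in electronic energy above the minimum at the reactant end of the path at ωB97M-V/def2-TZVP//B3LYP-D3(BJ)/def2-SVP in the gas phase.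

What remains is the product end. The same three distances are the things to check there, along with the energy at which the hydrogen molecule and the remaining ring part. The calculation gives that at 99% of the stretch of the path in which the bonds change the electronic energy at B3LYP-D3(BJ)/def2-SVP in the gas phase is 73.3 kcal/mol above the minimum at the reactant end of the path, with H4a-H4b at 0.76 Å (bond order 0.93), C4-H4a at 2.04 Å (0.06), C4-H4b at 2.63 Å (0.05).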